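`C[N:7]([N:8]=O)[C:1](=O)[CH3:5]`

What does this step do to its atoms, and how far does its barrier depend on the way the energy is calculated?

Start with what is drawn on the atoms that react. N7 is an amide nitrogen with three groups on it: a methyl group, a nitroso group attached through N8, and an acetyl group attached through C1. N8 is singly bonded to N7 and doubly bonded to its oxygen. C1 is the carbonyl carbon, and its neighbours are its oxygen, N7 and the methyl carbon C5. C5 carries three hydrogens, and its one bond to a heavier atom is the bond to C1. The reactant is a single molecule, and the reaction as drawn is `C[N:7]([N:8]=O)[C:1](=O)[CH3:5]>>C[N:7]=[C:1]=O.O=[N:8][CH3:5]`.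

What is called its class here: steps of two public data sets, computed anew, whose bonds form, break and change in order between the same elements and in the same pattern as this one's.

Now read across the arrow, where one molecule becomes two. The methyl group on N7, the oxygen on C1 and the oxygen on N8 all stay attached as drawn, and every bond to hydrogen stays intact. The methyl carbon C5 changes partner: C5-C1 breaks and C5-N8 forms. N7-N8 breaks as well, which parts the nitroso nitrogen from the amide nitrogen. N7-C1 rises to a double bond. One product is methyl isocyanate, `C[N:7]=[C:1]=O`, in which C1 bears two double bonds, one to N7 and one to its oxygen. The other is nitrosomethane, `[CH3:5][N:8]=O`, in which N8 bears the methyl carbon C5 in place of N7. At the saddle point the reacting atoms C1, C5, N8 and N7 form a ring of four atoms.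

On geometries from B3LYP-D3(BJ)/def2-SVP throughout: electronic energies in the gas phase, with barriers from the minimum at the reactant end of the path. This step's barrier is 84.9 kcal/mol at M06-2X/def2-TZVP and 83.9 kcal/mol at ωB97M-V/def2-TZVP: it moves by -1.0 kcal/mol. Eight of ten of the 48 steps of its class computed alike show a move between -1.9 kcal/mol and 0.0 kcal/mol, with a median of -1.0 kcal/mol: this step lies inside that span. In eight of ten or more of these steps the class's median, added to the barrier at M06-2X/def2-TZVP, gave the barrier at ωB97M-V/def2-TZVP to within 1.0 kcal/mol: on a next step of the class computed alike allow for that much. For this step too the sum came within the allowance: 83.9 kcal/mol, 0.0 kcal/mol from its barrier at ωB97M-V/def2-TZVP; with nothing added the two barriers lie 1.0 kcal/mol apart; this step is one of the 48 steps counted.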